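`C=C/[CH:4]=[CH:3]\[CH:5]=[CH:9]/[CH2:6]c1ccccn1>>C=C[CH2:4]/[CH:3]=[CH:5]\[CH:9]=[CH:6]\c1ccccn1`

`C=C/[CH:4]=[CH:3]\[CH:5]=[CH:9]/[CH2:6]C(F)(F)F>>C=C[CH2:4]/[CH:3]=[CH:5]\[CH:9]=[CH:6]\C(F)(F)F`

The pair shown is made of two reactions of a single class: from left to right as drawn, a [1,5]-sigmatropic hydrogen shift each time.

The 2-pyridyl member and the trifluoromethyl member share one open chain of seven carbons, with a vinyl group at one end and the varied group at the other. On the left-hand side of each reaction, the vinyl group is attached to C4, C4 and C3 are joined by a double bond, and C5 and C9 are joined by another. C6 is a methylene carbon that carries H6 and the varied group. On the right-hand side, C4 is the methylene carbon, standing between the vinyl group and a diene that runs from C3 to C6. The new bond to hydrogen is H6-C4, and H6-C6 breaks. Along the chain, C6-C9 and C5-C3 rise to double bonds, while C9-C5 and C3-C4 drop to single bonds. The one group that is changed is a pyridine ring, joined through the ring carbon beside its nitrogen, in the 2-pyridyl member, and a carbon with three fluorines in the trifluoromethyl member. On each side it is attached directly to C6, an atom whose bonds change: a saturated carbon on the left-hand side, a doubly bonded end of the diene on the right-hand side.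

Two reaction energies within 1.0 kcal/mol of each other are too close to call; otherwise the more negative one is named as the lower; what is compared throughout is the electronic reaction energy in the gas phase; a reaction energy is, for both members, the difference between the reactant and the product, each at its lowest located minimum, left-hand side subtracted from right-hand side; the same structures, those optimised at B3LYP-D3(BJ)/def2-SVP, are used at both levels.

At M06-2X/def2-TZVP the reaction energy of the 2-pyridyl member is -0.7 kcal/mol and that of the trifluoromethyl member 6.5 kcal/mol: the 2-pyridyl member is lower in reaction energy by 7.2 kcal/mol.

Taken at ωB97M-V/def2-TZVP, the reaction energy is -0.6 kcal/mol in the 2-pyridyl member's case and 5.5 kcal/mol in the trifluoromethyl member's: the 2-pyridyl member is lower in reaction energy by 6.1 kcal/mol.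

The difference, the trifluoromethyl member's reaction energy less the 2-pyridyl member's, is what a formal exchange would cost or give: the trifluoromethyl member's reaction forwards together with the 2-pyridyl member's backwards.

From M06-2X/def2-TZVP to ωB97M-V/def2-TZVP, +0.1 kcal/mol is the shift of the 2-pyridyl member's reaction energy and -1.0 kcal/mol that of the trifluoromethyl member's; with its sign, the difference is +7.2 kcal/mol before and +6.1 kcal/mol after the change, 1.1 kcal/mol apart.

The count for this class covers 146 pairs built from 105 reactions: by size, reaction energies shift by 0.6 kcal/mol in the median and differences change by 0.2 kcal/mol; eight in ten differences change by no more than 0.6 kcal/mol; a lower member can be named at M06-2X/def2-TZVP in 65 pairs: at ωB97M-V/def2-TZVP the same member is lower in 63, the other in none, and the call is too close in 2; this pair was itself counted.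

In the case of one more pair from this class, take the difference at ωB97M-V/def2-TZVP to be its value at M06-2X/def2-TZVP: within 0.6 kcal/mol of that value eight times out of ten; in 63 of the 65 ranked pairs the lower member stays the same; one reaction energy alone shifts by 0.6 kcal/mol in the median, at least double the 0.2 kcal/mol of a difference; the accuracy of either level is not what these counts test.

Carried over unchanged, this pair's difference would be off by 1.1 kcal/mol, outside the 0.6 kcal/mol allowed; at M06-2X/def2-TZVP as at ωB97M-V/def2-TZVP, the lower reaction energy belongs to the 2-pyridyl member.

How often such an estimate holds was counted on some computed cases of the class; for further cases it may hold less often.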